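Let us write the step on the board: `N#Cc1cccc([N:2]=[N+:3]=[N-:4])c1.CC(=O)[C:7](C)=[CH2:1]>>CC(=O)[C@:7]1(C)[N:4]=[N:3][N:2](c2cccc(C#N)c2)[CH2:1]1`. C7 carries a methyl group and an acetyl group, and the other end of its double bond, C1, is a bare methylene end. On the azide, N2 carries the aryl ring, which has a cyano group meta to it. N3 stands between N2 and N4 and takes no new bond. As drawn, from left to right, this step is a 1,3-dipolar cycloaddition of an azide to an alkene. Two bonds form, N2-C1 and N4-C7, and a ring of five atoms closes. C1-C7 drops to a single bond, and so does N2-N3. The transition state is s-cis, with the carbonyl oxygen on the same side of its bond to C7 as the double bond C1-C7.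

How high should the climb be? The forecaster reasoned that the s-cis path would keep the ketone conjugated with the double bond and lower the barrier. The forecaster expected the incoming N4 to press on the methyl and acetyl groups at C7. The forecaster reasoned that this pressure and the entropy lost in bringing two molecules together would keep the barrier up. For the overall energy, we would look to the forecaster's other argument. The forecaster expected a release of energy from trading two pi bonds for two sigma bonds. The forecaster expected the new quaternary carbon and the lost conjugation between alkene and ketone to temper that release.

Now we turn to the numbers. Unless something else is named, an energy here is an electronic energy at ωB97M-V/def2-TZVP on geometries from B3LYP-D3(BJ)/def2-SVP in the gas phase and a barrier is counted from the separated molecules. For the climb the calculation reports a barrier that comes to 18.2 kcal/mol above the separated molecules, in electronic energy at ωB97M-V/def2-TZVP//B3LYP-D3(BJ)/def2-SVP in the gas phase. The blind forecast of 19.0 kcal/mol for the barrier in electronic energy above the separated molecules at ωB97M-V/def2-TZVP//B3LYP-D3(BJ)/def2-SVP in the gas phase came out 0.8 kcal/mol too high, which counts as a hit.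

The two partners also form a complex at the reactant end of the path, and from that minimum we read a barrier that comes to 22.7 kcal/mol above the complex of the two partners, in electronic energy at ωB97M-V/def2-TZVP//B3LYP-D3(BJ)/def2-SVP in the gas phase. Counted from the complex of the two partners the barrier in electronic energy at B3LYP-D3(BJ)/def2-SVP in the gas phase is 7.4 kcal/mol higher than counted from the separated molecules. The depth of the complex is no sharp number here: in a double-zeta basis close partners borrow each other's basis functions, and that lowers both the complex and the transition state by a few kcal/mol against the separated molecules.

Now we keep the geometries and change the method. On the geometries optimised at B3LYP-D3(BJ)/def2-SVP, the saddle point's and those of the minima on both sides, the barrier in electronic energy above the separated molecules in the gas phase comes to 11.7 kcal/mol at B3LYP-D3(BJ)/def2-SVP, 18.6 kcal/mol at B3LYP/6-31G(d), 16.0 kcal/mol at M06-2X/6-31G(d), 15.8 kcal/mol at ωB97X-D/def2-SVP and 18.2 kcal/mol at ωB97M-V/def2-TZVP. Then we set each method against the one that made the geometries. With B3LYP-D3(BJ)/def2-SVP as the reference, B3LYP/6-31G(d)//B3LYP-D3(BJ)/def2-SVP gives a barrier, counted from the separated molecules, that is 6.9 kcal/mol higher, in electronic energy in the gas phase. Next, with B3LYP-D3(BJ)/def2-SVP as the reference, M06-2X/6-31G(d)//B3LYP-D3(BJ)/def2-SVP gives a barrier, counted from the separated molecules, that is 4.3 kcal/mol higher, in electronic energy in the gas phase. Then, with B3LYP-D3(BJ)/def2-SVP as the reference, ωB97X-D/def2-SVP//B3LYP-D3(BJ)/def2-SVP gives a barrier, counted from the separated molecules, that is 4.1 kcal/mol higher, in electronic energy in the gas phase.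

We also surround the molecules with a continuum, two models on each of two solvents. First, the barrier, counted from the separated molecules, moves by 0.9 kcal/mol on the way from the gas phase into a conductor-like polarizable continuum model of acetonitrile, at B3LYP-D3(BJ)/def2-SVP, in electronic energy: the two values count as about the same. Next, the barrier, counted from the separated molecules, moves by 0.5 kcal/mol on the way from the gas phase into the SMD (solvation model based on density) continuum model of acetonitrile, at B3LYP-D3(BJ)/def2-SVP, in electronic energy: the two values count as about the same. Then the barrier, counted from the separated molecules, moves by 0.5 kcal/mol on the way from the gas phase into a conductor-like polarizable continuum model of toluene, at B3LYP-D3(BJ)/def2-SVP, in electronic energy: the two values count as about the same. Finally, the barrier, counted from the separated molecules, moves by 0.7 kcal/mol on the way from the gas phase into the SMD (solvation model based on density) continuum model of toluene, at B3LYP-D3(BJ)/def2-SVP, in electronic energy: the two values count as about the same.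

Where does the step lead? The path ends with a -25.9 kcal/mol reaction energy between the minima at the two ends of the path, in electronic energy at ωB97M-V/def2-TZVP//B3LYP-D3(BJ)/def2-SVP in the gas phase. We also have a -20.8 kcal/mol reaction energy between the minima at the two ends of the path, in electronic energy at B3LYP-D3(BJ)/def2-SVP in the gas phase. Beside these stands a -30.7 kcal/mol reaction energy between the separate, relaxed molecules of the two sides, in electronic energy at ωB97M-V/def2-TZVP//B3LYP-D3(BJ)/def2-SVP in the gas phase. The blind forecast of -24.0 kcal/mol for the reaction energy in electronic energy between the separate, relaxed molecules of the two sides at ωB97M-V/def2-TZVP//B3LYP-D3(BJ)/def2-SVP in the gas phase came out 6.7 kcal/mol too high.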